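In `[N-:6]=[N+:2]=[O:5].Clc1ccc(C[C:3]#[CH:9])cc1>>Clc1ccc(C[c:3]2[n:6][n:2][o:5][cH:9]2)cc1`, the alkyne carbon C9 bears one hydrogen, and the alkyne carbon C3 bears a methylene group that links it to a para-chlorophenyl ring.

The step drawn here, read from left to right, is a 1,3-dipolar cycloaddition of nitrous oxide to an alkyne.

What stands at the reacting atoms of the other molecule? As drawn, nitrous oxide is a chain of three atoms with N2 in the middle, carrying a formal positive charge and a double bond to each neighbour. N6 at one end carries a formal negative charge, and O5 at the other end carries none.

Which bonds join the two molecules? Two bonds form: O5-C9 links the oxygen end to the carbon with the hydrogen, and N6-C3 links the nitrogen end to the carbon with the methylene group.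

What is new in the product? It holds a ring of five atoms with no formal charges. C9 now bears O5 and its hydrogen, and C3 bears N6 and the methylene group. C9-C3, a triple bond in the alkyne, is a ring bond here, and so are O5-N2 and N2-N6, both double as drawn in nitrous oxide.

In this class two molecules meet at the saddle point; its barriers here are measured from the separated molecules, at B3LYP-D3(BJ)/def2-SVP, on that level's own geometries and harmonic frequencies, each gas ideal at 1 atm, 298.15 K. Zero-point energy, thermal enthalpy and entropy all change on the way up; the first two changes, and minus the temperature times the third, make the electronic barrier a free energy of activation. This step's barrier goes from 23.6 kcal/mol in electronic energy to 34.1 kcal/mol in free energy: by +10.5 kcal/mol. At the saddle point the two partners travel and tumble as one body; the free motion that is lost shows in the entropy term, +10.4 kcal/mol by itself.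

The class is counted over 119 steps: their median correction is +11.0 kcal/mol, and four in five of them fall between +10.5 kcal/mol and +12.3 kcal/mol; the step told here lies at the lower end of that range. The electronic barrier of a further step, raised by 11.0 kcal/mol, estimates the barrier in free energy; the margin, 1.3 kcal/mol, was enough for at least four in five counted steps. Checked on this step itself: 34.6 kcal/mol from the rule, 34.1 kcal/mol from the calculation, a distance of 0.5 kcal/mol, inside the margin.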